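We put the step on the board: `C[C:4](=O)[C@H:6](C)/[C:9](C)=[CH:8]\C>>C[C:4](=O)[C@H:8](C)/[C:9](C)=[CH:6]/C`. At first sight the forecaster thought of an acetyl group sliding along a chain of three carbons. Let us read the drawing with that in mind. C4 is the carbonyl carbon of the acetyl group, and on the left it sits on C6, which also bears a methyl and a hydrogen. C6 is joined to C9, which carries a methyl, and C9 is doubly bonded to C8, which bears one methyl of its own. On the right C4 sits on C8, and the double bond lies between C9 and C6. So C4-C8 forms and C6-C4 breaks, while C6-C9 rises to a double bond and C9-C8 drops to a single bond.

The forecaster judged a thermal shift of this kind to be demanding. It expected the migrating carbon to bridge the two ends of the chain in a compact four-membered arrangement. It reasoned that the suprafacial geometry should be electronically unfavourable unless the carbonyl group lent some stabilisation. The forecaster concluded that this arrangement would set the height of the barrier. It thought the two ends of the chain alike, each a secondary carbon with one methyl. The forecaster reasoned that the two ends of the step should then lie nearly level in energy. It expected the transition state to stand about midway. The forming bond C4-C8 and the breaking bond C6-C4 should then have similar lengths. Both should be stretched beyond a normal single bond and still be bonding. The forecaster argued that the stereocentre and the methyl orientation should bring a slight asymmetry. It expected the breaking bond to be marginally shorter than the forming one.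

We leave the forecast there and go to the computed path. Unless something else is named, an energy here is an electronic energy at ωB97M-V/def2-TZVP on geometries from B3LYP-D3(BJ)/def2-SVP in the gas phase, and a barrier is counted from the minimum at the reactant end of the path. How high is the climb? The calculation gives a 64.7 kcal/mol barrier in electronic energy above the minimum at the reactant end of the path at ωB97M-V/def2-TZVP//B3LYP-D3(BJ)/def2-SVP in the gas phase. The blind forecast of 45.0 kcal/mol for the barrier in electronic energy above the minimum at the reactant end of the path at ωB97M-V/def2-TZVP//B3LYP-D3(BJ)/def2-SVP in the gas phase lies 19.7 kcal/mol under the calculated value. For the balance of the whole step we have a reaction energy in electronic energy between the minima at the two ends of the path at ωB97M-V/def2-TZVP//B3LYP-D3(BJ)/def2-SVP in the gas phase that comes to -1.3 kcal/mol.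

Now the geometry, where the reacting atoms form a ring of four atoms at the transition state. We take the breaking bond and write down C6-C4 measuring 1.54 Å at the reactant end of the path and C6-C4 measuring 2.07 Å at the transition state. The forecast of 2.20 Å for C6-C4 is 0.13 Å longer than the calculated value and counts as a hit. On to the new bond, where the optimised structures have C4-C8 measuring 2.08 Å and C4-C8 measuring 1.53 Å at the product end of the path. The blind forecast of 2.28 Å for C4-C8 at the transition state is 0.20 Å longer than the calculated value. Side by side on the board, C4-C8 at the transition state, 2.08 Å, and C6-C4, 2.07 Å, are about the same.

We want the electrons as well as the distances. By bond order is meant the Wiberg bond order in the IAO basis, by charge the IAO charge, at B3LYP-D3(BJ)/def2-SVP. The two bonds at C4 show a bond order of 0.41 for C4-C8 at the transition state and a bond order of 0.41 for C6-C4. The two bonds of the chain show a bond order of 1.28 for C6-C9 and a bond order of 1.25 for C9-C8. The migrating carbon carries 0.39 e on C4 at the reactant end of the path and 0.38 e on C4 at the transition state. One end of the chain carries -0.15 e on C6 at the reactant end of the path and -0.22 e on C6 at the transition state. The other end carries -0.14 e on C8 at the reactant end of the path and -0.22 e on C8 at the transition state.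

How far have the bonds come? C4-C8 has covered 41% of the way to its product bond order, and C6-C4 has covered 57% of the way to its product bond order. At the transition state, C4-C8 is less advanced than C6-C4. The step has a synchronicity of 0.84 at the transition state, and along the path the bonds change in one stage. The two forming and breaking bonds have made 49% of their change in bond order on average at the transition state. That leaves the place of the saddle point on the path. The blind forecast that the transition state would be central holds: the saddle point is central.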